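A: In `COC(=O)[C:2](=[CH2:9])[CH2:3][N:5]=[N+:4]=[N-:8]>>COC(=O)[C:2]([CH2:9][N:8]=[N+:4]=[N-:5])=[CH2:3]`, N8-C9 forms and N5-C3 breaks.

B: What else changes in the drawing?

A: C3-C2 rises to a double bond and C2-C9 drops to a single bond. The ester group sits on C2, between C3 and C9. The step drawn here, read from left to right, is a [3,3]-sigmatropic shift of an allylic azide (Winstein rearrangement). The molecules on the two sides of this step are the same, though atoms have changed places: the step is degenerate.

B: Is there an intermediate on the way across?

A: The path runs in one stage.

B: Then take the saddle point. How long are the two bonds that matter there?

A: The forming and breaking bonds show lengths of 2.04 Å for N8-C9 and 2.05 Å for N5-C3 at the transition state.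

B: And how far has each one come?

A: The charges are IAO charges and the bond orders are of Wiberg's kind, in the IAO basis. N8-C9 has made 42% of its change in bond order at the transition state, and N5-C3 has made 59% of its change in bond order. On average the two forming and breaking bonds stand at 50% of their change in bond order.

B: Where does that put the structure between the two ends?

A: The calculation finds a synchronicity of 0.83 at the transition state, and the transition state is central.

B: What do the carbon frame and the azide chain look like at that point?

A: The carbon frame carries a C3-C2 bond order of 1.41 at the transition state and a C2-C9 bond order of 1.41. The azide chain carries an N4-N8 bond order of 1.89 and an N5-N4 bond order of 1.90.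

B: What about charge on the two terminal nitrogens, the atoms that trade places?

A: The azide starts with N8 with a charge of -0.19 e at the reactant end of the path and N5 with a charge of -0.29 e. Next come N8 with a charge of -0.28 e at the transition state and N5 with a charge of -0.28 e.

B: Now the energy. How high is the barrier?

A: Some ground rules for that: the level is B3LYP-D3(BJ)/def2-SVP in the gas phase, the energies are given in electronic energy with zero-point energy and a barrier is counted from the reactant at its lowest located minimum, unless something else is named. Keeping the structures of the saddle point and of the minima on both sides as B3LYP-D3(BJ)/def2-SVP gave them, the barrier in electronic energy with zero-point energy above the reactant at its lowest located minimum in the gas phase is 24.9 kcal/mol at B3LYP-D3(BJ)/def2-SVP, 22.9 kcal/mol at B3LYP/6-31G(d), 26.7 kcal/mol at M06-2X/6-311+G(d,p) and 27.4 kcal/mol at ωB97X-D/def2-TZVP.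

B: And where does the step end?

A: The calculation ends it with a 0.0 kcal/mol reaction energy between the reactant and the product, each at its lowest located minimum, in electronic energy with zero-point energy at B3LYP-D3(BJ)/def2-SVP in the gas phase.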